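`COC/[N:4]=[C:9](\C)[N-:6][N+:7]#[C:5]C`

Which bonds between N4, C5, N6, N7 and C9 have to be made and broken in `COC/[N:4]=[C:9](\C)[N-:6][N+:7]#[C:5]C>>COC[n:4]1[c:5](C)[n:7][n:6][c:9]1C`?

The step drawn here, read from left to right, is a ring closure of an N-imidoyl nitrile imine to a 4H-1,2,4-triazole.

One bond has to be made, C5-N4, and none has to be broken outright.

What does the reactant hold at these atoms? It is an open chain of five labelled atoms, in the sequence N4, C9, N6, N7, C5. N4 carries a methoxymethyl group through its methylene carbon and is double-bonded to C9. C9 carries a methyl group and a single bond to N6. N6 bears the formal negative charge, and its neighbour N7 bears the formal positive charge and a triple bond to C5. C5 carries a methyl group of its own.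

Which drawn bonds are rewritten besides the new one? Written with localised bonds in the product, C9-N4 drops to a single bond. N6-C9 rises to a double bond. C5-N7 drops to a double bond, from the triple bond of the reactant.

What is new in the product, `COC[n:4]1[c:5](C)[n:7][n:6][c:9]1C`? A five-membered ring closes through C5-N4, and both formal charges are gone. N4 now bears three bonds, the new one to C5 included.

The two barriers told here count from the reactant at its lowest located minimum; in this class one molecule passes through the saddle point; all at B3LYP-D3(BJ)/def2-SVP, geometries and harmonic frequencies too, as an ideal gas at 298.15 K and 1 atm.

To the electronic barrier are added the changes in zero-point energy and thermal enthalpy and the entropy term, which is minus the temperature times the change in entropy.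

The electronic barrier of this step, 4.7 kcal/mol, becomes 5.9 kcal/mol in free energy: the correction amounts to +1.2 kcal/mol.

By itself the entropy term is +1.9 kcal/mol: on one molecule's way to the saddle point, translation and nearly all rotation stay as they were.

The class is counted over 33 steps: their median correction is +0.7 kcal/mol, and four in five of them fall between +0.4 kcal/mol and +1.2 kcal/mol; the step told here lies at the upper end of that range.

An estimate for a further step of the class: its electronic barrier and 0.7 kcal/mol on top, give or take 0.5 kcal/mol; at least four counted steps in five bear that out.

The rule's answer for this step is 5.4 kcal/mol, the calculated barrier 5.9 kcal/mol; they part by 0.5 kcal/mol: inside the margin.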